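I start from the drawing: `CC[CH:6]=[N+:4]=[N-:5].C/[N:8]=[CH:1]/CC(F)(F)F>>CC[C@H:6]1[N:4]=[N:5][N:8](C)[C@@H:1]1CC(F)(F)F`. I read the left partner. C6 carries an ethyl group and one hydrogen. It is joined to N4, and N4 is joined to the end atom N5. N4 bears a formal plus charge and N5 a formal minus charge. Now the right partner. N8 carries a methyl group. C1 carries one hydrogen and a methylene group, and that methylene holds a trifluoromethyl group. The trifluoromethyl group does not sit on C1 itself; the methylene stands between them.

Next I read the product side. C6 is bonded to C1. N5 is bonded to N8. These are the two bonds that must form. C6-N4 drops to a single bond. C1-N8 drops to a single bond. The product as drawn holds a five-membered ring, which runs C6, N4, N5, N8, C1 and closes back on C6. C6 keeps its ethyl group and its hydrogen. C1 keeps its methylene and its hydrogen. N8 keeps its methyl group and has three single bonds, to the methyl carbon, to N5 and to C1. The product carries no formal charges. C6 and C1 each hold four different groups, and the drawing fixes both as stereocentres. I take all of that as settled.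

As drawn, from left to right, this step is a 1,3-dipolar cycloaddition of a diazo compound to an imine.

Now I want the path, and I fix my terms. Energies are given in electronic energy at B3LYP-D3(BJ)/def2-SVP in the gas phase, unless something else is named, and a barrier is counted from the complex of the two partners. By bond order is meant the Wiberg bond order in the IAO basis, by charge the IAO charge.

I commit to two atom pairs: C6 with C1, and N5 with N8. How far apart are they at the opening point I pick? At 3% of the stretch of the path in which the bonds change the electronic energy at B3LYP-D3(BJ)/def2-SVP in the gas phase is 9.6 kcal/mol above the complex of the two partners, with C6-C1 at 2.57 Å (bond order 0.08), N5-N8 at 2.64 Å (0.04).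

Where does the transition state lie? The transition state lies at 42% of the stretch of the path in which the bonds change. How high is it? The calculation gives a 19.5 kcal/mol barrier in electronic energy above the complex of the two partners at B3LYP-D3(BJ)/def2-SVP in the gas phase. Beside it stands a 20.5 kcal/mol barrier in electronic energy above the complex of the two partners at ωB97M-V/def2-TZVP//B3LYP-D3(BJ)/def2-SVP in the gas phase.

How far have the two forming bonds changed there? The two forming bonds have made 36% of their change in bond order at the transition state, on average: by that measure (under 40% early, over 60% late) it is early; where it lies on the way, in per cent of the stretch, is another measure. The path runs in one stage.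

I turn again to C6-C1 and N5-N8. At 97% of the stretch of the path in which the bonds change the electronic energy at B3LYP-D3(BJ)/def2-SVP in the gas phase is 13.5 kcal/mol below the complex of the two partners, with C6-C1 at 1.58 Å (bond order 0.96), N5-N8 at 1.48 Å (1.01).

At 97% of that stretch the path is not yet at its end: the energy there lies 10.0 kcal/mol above the minimum at the product end of the path. The calculation gives a -23.5 kcal/mol reaction energy in electronic energy between the minima at the two ends of the path at B3LYP-D3(BJ)/def2-SVP in the gas phase.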